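What is the barrier of this step at each of four levels of theory, all on one set of geometries?

The six-membered ring `[cH:11]1[cH:3][cH:7][n:8][n:9][cH:5]1` holds two adjacent nitrogens, N8 and N9. C7 carries one hydrogen and stands next to N8, and C5 carries one hydrogen and stands next to N9. In the partner `CC(=O)O[CH:1]=[CH2:2]`, C1 carries one hydrogen and the acetate oxygen, while C2 is a methylene end. The step as drawn is `[cH:11]1[cH:3][cH:7][n:8][n:9][cH:5]1.CC(=O)O[CH:1]=[CH2:2]>>CC(=O)O[C@H:1]1[C@@H:5]2[CH:11]=[CH:3][C@@H:7]([N:8]=[N:9]2)[CH2:2]1`.

Two new bonds appear in the product: C7-C2 forms and C5-C1 forms, so C1 and C2 become a bridge between C5 and C7. C2-C1 drops to a single bond. N8-N9 rises to a double bond, and C11-C3 rises to a double bond. The acetate group stays on C1, which is now bonded to C5.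

As drawn, from left to right, this step is a Diels-Alder reaction of an azine with an alkene.

The saddle point and the minima on both sides were optimised at B3LYP-D3(BJ)/def2-SVP in the gas phase, and each other level is a single point on those geometries. What does each other level do to the barrier, in which direction and by how much? And how high is the barrier at each level?

For all that comes next, energies are given in electronic energy at B3LYP-D3(BJ)/def2-SVP in the gas phase, unless something else is named, and a barrier is counted from the separated molecules.

Start with a change of basis set: going from B3LYP-D3(BJ)/def2-SVP to B3LYP-D3(BJ)/6-31G(d)//B3LYP-D3(BJ)/def2-SVP, in electronic energy in the gas phase, moves the barrier, counted from the separated molecules, by 0.4 kcal/mol, which counts as about the same. Now take a second functional on that basis set: going from B3LYP-D3(BJ)/def2-SVP to M06-2X/6-31G(d)//B3LYP-D3(BJ)/def2-SVP, in electronic energy in the gas phase, moves the barrier, counted from the separated molecules, by 0.7 kcal/mol, which counts as about the same. The remaining level keeps the second functional and takes another basis set: going from B3LYP-D3(BJ)/def2-SVP to M06-2X/def2-TZVP//B3LYP-D3(BJ)/def2-SVP, in electronic energy in the gas phase, raises the barrier, counted from the separated molecules, by 2.8 kcal/mol.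

The barriers themselves come in that order of levels, with the geometry's own level at the head: on the geometries optimised at B3LYP-D3(BJ)/def2-SVP, the saddle point's and those of the minima on both sides, the barrier in electronic energy above the separated molecules in the gas phase comes to 23.5 kcal/mol at B3LYP-D3(BJ)/def2-SVP, 23.1 kcal/mol at B3LYP-D3(BJ)/6-31G(d), 22.8 kcal/mol at M06-2X/6-31G(d) and 26.3 kcal/mol at M06-2X/def2-TZVP.

What separates the two ends of the step at each level? The geometry's own level yields a -9.0 kcal/mol reaction energy in electronic energy between the separate, relaxed molecules of the two sides at B3LYP-D3(BJ)/def2-SVP in the gas phase. The first single-point level brings a -10.2 kcal/mol reaction energy in electronic energy between the separate, relaxed molecules of the two sides at B3LYP-D3(BJ)/6-31G(d)//B3LYP-D3(BJ)/def2-SVP in the gas phase. Next in the row stands a -15.9 kcal/mol reaction energy in electronic energy between the separate, relaxed molecules of the two sides at M06-2X/6-31G(d)//B3LYP-D3(BJ)/def2-SVP in the gas phase. The row closes with a -10.7 kcal/mol reaction energy in electronic energy between the separate, relaxed molecules of the two sides at M06-2X/def2-TZVP//B3LYP-D3(BJ)/def2-SVP in the gas phase.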